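How high is the barrier of this step? Hold that question for a moment and look at the drawing first.

`CCOC1=Nc2cc[c:2]([Br:3])cc2/C1=C\C(=O)c1ccccc1.[Cu:4]<-1(<-[n]2ccc(cc2-c2cc(cc[n]12)C(C)(C)C)C(C)(C)C)[N:1]1CCCC1=O>>[Cu:4]<-1([c:2]2ccc3N=C(OCC)/C(=C/C(c4ccccc4)=O)c3c2)([Br:3])([N:1]2C(CCC2)=O)<-[n]2c(-c3[n]1ccc(c3)C(C)(C)C)cc(C(C)(C)C)cc2`

The step is an oxidative addition of an aryl halide to a neutral copper complex. You will read the partners in turn, and then their shapes. OrbMol v2 (a neural network potential) gave both geometries and energies.

What sits on the metal? In the starting complex Cu4 bears di-tert-butylbipyridine and a deprotonated pyrrolidinone. The two pyridine rings of that ligand are bonded to each other, each carries one tert-butyl group, and both ring nitrogens lend electrons to Cu4. The other ligand is a five-membered ring, with N1 bonded to Cu4 and to the carbonyl carbon.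

And the second partner? C2 belongs to a benzene ring and carries Br3. That ring is fused to a five-membered ring with one nitrogen. In this ring, the carbon doubly bonded to the nitrogen carries an ethoxy group, and its neighbour is doubly bonded to an outer carbon bearing a benzoyl group.

Which atoms move? As drawn, Cu4-C2 and Cu4-Br3 form, and C2-Br3 breaks.

The drawing leaves some questions open. Do the partners count as separate molecules or as one unit? The two molecules lie together as a single complex at the start. Is the aryl bromide on the metal yet? The aryl halide is not yet bound to Cu4 at the start, and its approach is part of the climb. Which spin state applies? All three points were computed with paired spins, as a singlet.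

Now follow the shape. What happens to the bond that breaks? C2-Br3 is 1.90 Å in the reactant form, 2.28 Å in the transition state and 2.98 Å in the product form. And the new bonds to the metal? Cu4-C2 is 2.01 Å at the transition state and 1.90 Å in the product form. Cu4-Br3 is 2.36 Å at the transition state and 2.32 Å in the product form. What about the nitrogen ligand? Cu4-N1 is 1.96 Å at the transition state and 1.88 Å in the product form. And the angles at the metal? The angle C2-Cu4-Br3 is 62° in the transition state and 89° in the product form. At the transition state the angle N1-Cu4-C2 is 95°, in the product form 84°.

Now for the energies. OrbMol v2 aims to copy ωB97M-V/def2-TZVPD; a small network trained at this level on similar steps corrected its electronic energies. How large is the barrier, then? Values are gas-phase electronic energy, measured from the starting form. The step asks for a climb of 32.2 kcal/mol to the saddle point. The start is one located arrangement of the partners, in one conformer, which need not be the lowest. One further point belongs with these figures. The electronic energies hold no zero-point energy.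

Where does the path finish? The step ends 22.9 kcal/mol above its start. From the product form, you then face 9.3 kcal/mol for the reverse step. One nitrogen of the chelating ligand is held only loosely by copper once this step has ended.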